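What are the two sides of this step, which bonds are new in its product, and where does the step stand among the steps of its class? In the ylide `C/[N+:8]([CH2-:7])=[CH:3]/[C:5](C)=O`, a methyl group sits on N8 and an acetyl group on C3, with C5 as its carbonyl carbon; C3 also bears one hydrogen, and C7 is a methylene end with two hydrogens. The alkyne `c1ccc([C:6]#[CH:9])nc1` has a pyridine ring on C6, joined through the ring carbon next to the ring nitrogen, and one hydrogen on C9. The product side is the single molecule `C[N:8]1[CH2:7][CH:9]=[C:6](c2ccccn2)[C@H:3]1[C:5](C)=O`. The step drawn here, read from left to right, is a 1,3-dipolar cycloaddition of an azomethine ylide to an alkyne.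

In the ylide, the formal plus charge stands on N8 and the formal minus charge on C7, and N8 is double-bonded to C3. In the alkyne, C6-C9 is a triple bond. On the product side, the new bond C3-C6 joins the carbon bearing the acetyl group to the alkyne carbon bearing the pyridine ring. The new bond C7-C9 joins the methylene end to the alkyne carbon bearing hydrogen. Two bonds form, and none breaks outright. C6-C9 is a double bond in the product. The double bond at N8 is gone, and N8 is neutral, with single bonds to C3, C7 and its methyl group. The product has a new ring of five members, one nitrogen and four carbons, with one carbon-carbon double bond. C3 is a stereocentre in the product, drawn with one configuration, and its four partners are N8, C6, C5 and a hydrogen.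

A reaction energy is the difference between the separate, relaxed molecules of the two sides; both levels are run on one set of geometries, from B3LYP-D3(BJ)/def2-SVP; the energies are electronic, in the gas phase. From B3LYP/def2-SVP to B3LYP-D3(BJ)/def2-SVP this step's reaction energy goes from -64.3 kcal/mol to -73.5 kcal/mol, a shift of -9.2 kcal/mol. Over 482 counted steps of this class, shifts run from -9.2 kcal/mol to -6.0 kcal/mol in eight cases of ten, with a median of -7.4 kcal/mol; among those counted, this step lies at the lower end of that span. With a further step of this class in hand, the reaction energy at B3LYP-D3(BJ)/def2-SVP is estimated as the one at B3LYP/def2-SVP less 7.4 kcal/mol, with a margin of 1.8 kcal/mol (how far that span reaches from its median); what the margin covers is the shift's spread among the counted steps, not the error of either level. For this step the rule yields -64.3 kcal/mol less 7.4 kcal/mol, that is -71.7 kcal/mol, against -73.5 kcal/mol at B3LYP-D3(BJ)/def2-SVP, a gap of 1.8 kcal/mol, inside the margin.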